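The ketene `C[C:1](C)=[C:8]=O` carries two methyl groups on C1, and C1 is doubly bonded to C8, which bears the oxygen. In the alkyne `CO[C:9]#[C:4]C`, C9 bears a methoxy group and C4 a methyl group. As drawn, the two combine: `C[C:1](C)=[C:8]=O.CO[C:9]#[C:4]C>>CO[C:9]1=[C:4](C)[C:1](C)(C)[C:8]1=O`. As drawn, from left to right, this step is a [2+2] cycloaddition of a ketene with an alkyne to a cyclobutenone. C1-C4 and C8-C9 form as new bonds, C1-C8 drops to a single bond, and C4-C9 drops from a triple to a double bond. The product holds a four-membered ring.

From the structures alone, a forecaster has two questions to weigh. The forecaster reasoned that the methoxy group on C9 and the electrophilic carbonyl carbon C8 would lower the barrier. The forecaster judged that the two methyl groups on C1 would work against this as that carbon became quaternary. The forecaster thought the new ring should add to the cost as well. For the overall energy, the forecaster reasoned that two pi bonds would give way to two stronger sigma bonds. It expected this gain to outweigh the cost of the ring, and it thought conjugation in the product would offset part of that cost.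

From here on, energies are given in electronic energy at ωB97M-V/def2-TZVP//B3LYP-D3(BJ)/def2-SVP in the gas phase, unless something else is named, and a barrier is counted from the separated molecules. The calculation finds a 20.4 kcal/mol barrier in electronic energy above the separated molecules at ωB97M-V/def2-TZVP//B3LYP-D3(BJ)/def2-SVP in the gas phase. The blind forecast of 17.0 kcal/mol for the barrier in electronic energy above the separated molecules at ωB97M-V/def2-TZVP//B3LYP-D3(BJ)/def2-SVP in the gas phase was 3.4 kcal/mol too low.

That figure is only the first of several for one and the same saddle point. Zero-point energy is the vibrational energy that a molecule keeps even at absolute zero. With that term included, the calculation arrives at a 20.8 kcal/mol barrier in electronic energy with zero-point energy above the separated molecules at ωB97M-V/def2-TZVP//B3LYP-D3(BJ)/def2-SVP in the gas phase. Going from electronic energy to electronic energy with zero-point energy at B3LYP-D3(BJ)/def2-SVP in the gas phase moves the barrier, counted from the separated molecules, by 0.4 kcal/mol, which counts as about the same. Enthalpy brings a 20.3 kcal/mol barrier in enthalpy above the separated molecules at ωB97M-V/def2-TZVP//B3LYP-D3(BJ)/def2-SVP in the gas phase. Going from electronic energy to enthalpy at B3LYP-D3(BJ)/def2-SVP in the gas phase moves the barrier, counted from the separated molecules, by 0.1 kcal/mol, which counts as about the same. The free-energy entry is a 33.9 kcal/mol barrier in free energy (harmonic, 1 atm) above the separated molecules at ωB97M-V/def2-TZVP//B3LYP-D3(BJ)/def2-SVP in the gas phase. Going from electronic energy to free energy (harmonic, 1 atm) at B3LYP-D3(BJ)/def2-SVP in the gas phase raises the barrier, counted from the separated molecules, by 13.5 kcal/mol. For the low modes, the corresponding entry is a 33.9 kcal/mol barrier in free energy (low modes after Grimme, 1 atm) above the separated molecules at ωB97M-V/def2-TZVP//B3LYP-D3(BJ)/def2-SVP in the gas phase. With the standard state changed, the harmonic treatment yields a 32.0 kcal/mol barrier in free energy (harmonic, 1 M) above the separated molecules at ωB97M-V/def2-TZVP//B3LYP-D3(BJ)/def2-SVP in the gas phase, and the low-mode treatment yields a 32.0 kcal/mol barrier in free energy (low modes after Grimme, 1 M) above the separated molecules at ωB97M-V/def2-TZVP//B3LYP-D3(BJ)/def2-SVP in the gas phase. Going from electronic energy to free energy (harmonic, 1 M) at B3LYP-D3(BJ)/def2-SVP in the gas phase raises the barrier, counted from the separated molecules, by 11.6 kcal/mol.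

The level of theory is the other thing varied for this saddle point. Keeping the structures of the saddle point and of the minima on both sides as B3LYP-D3(BJ)/def2-SVP gave them, the barrier in electronic energy above the separated molecules in the gas phase is 14.6 kcal/mol at B3LYP-D3(BJ)/def2-SVP, 20.5 kcal/mol at B3LYP/6-31G(d), 12.7 kcal/mol at B3LYP-D3(BJ)/6-31G(d), 17.3 kcal/mol at B3LYP-D3(BJ)/def2-TZVP and 20.4 kcal/mol at ωB97M-V/def2-TZVP. Each alternative can also be placed directly against the level that supplied the geometries. In a first comparison, set against B3LYP-D3(BJ)/def2-SVP, B3LYP/6-31G(d)//B3LYP-D3(BJ)/def2-SVP raises the barrier, counted from the separated molecules, by 5.9 kcal/mol, both in electronic energy in the gas phase. In a second, set against B3LYP-D3(BJ)/def2-SVP, B3LYP-D3(BJ)/6-31G(d)//B3LYP-D3(BJ)/def2-SVP lowers the barrier, counted from the separated molecules, by 1.9 kcal/mol, both in electronic energy in the gas phase. In a third, set against B3LYP-D3(BJ)/def2-SVP, B3LYP-D3(BJ)/def2-TZVP//B3LYP-D3(BJ)/def2-SVP raises the barrier, counted from the separated molecules, by 2.7 kcal/mol, both in electronic energy in the gas phase.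

What remains is where the step leads. The step ends with a -52.1 kcal/mol reaction energy in electronic energy between the minima at the two ends of the path at ωB97M-V/def2-TZVP//B3LYP-D3(BJ)/def2-SVP in the gas phase. The step shows a -51.6 kcal/mol reaction energy in electronic energy between the minima at the two ends of the path at B3LYP-D3(BJ)/def2-SVP in the gas phase. The two sides show a -55.7 kcal/mol reaction energy in electronic energy between the separate, relaxed molecules of the two sides at ωB97M-V/def2-TZVP//B3LYP-D3(BJ)/def2-SVP in the gas phase. The blind forecast of -41.0 kcal/mol for the reaction energy in electronic energy between the separate, relaxed molecules of the two sides at ωB97M-V/def2-TZVP//B3LYP-D3(BJ)/def2-SVP in the gas phase was 14.7 kcal/mol too high.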